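`FC(F)[C:7]#[N+:6][S-:1].CO[C:3]1=[CH:5]CCC1=O`

Two molecules meet here, and the drawings already say which atoms are in play. One partner is the ring `CO[C:3]1=[CH:5]CCC1=O`. Its carbon-carbon double bond joins C3 and C5: C3 bears the methoxy group and stands next to the ring carbonyl, while C5 bears a hydrogen. The other partner is a chain of three atoms, C7, N6 and S1, with a positive formal charge on N6 and a negative one on S1.

The drawn reaction is `FC(F)[C:7]#[N+:6][S-:1].CO[C:3]1=[CH:5]CCC1=O>>CO[C@@:3]12C(=O)CC[C@@H:5]1[C:7](C(F)F)=[N:6][S:1]2`. Two bonds form, C7-C5 and S1-C3, and a ring closes through S1, N6, C7, C5 and C3. C5-C3 drops to a single bond. C7-N6, drawn triple in the chain, is drawn double in the product.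

The one change lies in the chain: `FC(F)[C:7]#[N+:6][S-:1]` in the difluoromethyl member, `N#CC[C:7]#[N+:6][S-:1]` in the cyanomethyl member. The varied group stands directly on C7, an atom that gains a bond. It is attached through a carbon that carries two fluorine atoms in one member and a cyano group in the other. The ring partner and the list of changing bonds stay the same in both reactions.

What does this change do to the barrier? Barriers are counted from the separated molecules; unless something else is named they are given in electronic energy, in the gas phase, at ωB97M-V/def2-TZVP//B3LYP-D3(BJ)/def2-SVP. In the calculation, from the cyanomethyl member to the difluoromethyl member the barrier in electronic energy above the separated molecules at ωB97M-V/def2-TZVP//B3LYP-D3(BJ)/def2-SVP in the gas phase goes down by 1.4 kcal/mol, from 4.7 kcal/mol to 3.3 kcal/mol.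

Where on the path does each transition state stand? The bond orders are of Wiberg's kind, in the IAO basis and the charges are IAO charges, at B3LYP-D3(BJ)/def2-SVP. For the position of the saddle point, the transition state is early in both members.

The varied group sits on C7, the carbon end of the forming bond C7-C5. The next question is therefore the charge on that atom. What does C7 carry at the transition state in each member? The charge on C7 at the transition state of the difluoromethyl member, 0.05 e, is more negative than that at the transition state of the cyanomethyl member, 0.10 e.

What of the other reacting atoms, and how evenly do the two new bonds come on? The two members are about the same in the mean share of their change in bond order that the two forming bonds have made, the charge on S1, the charge on C5, the charge on C3 and the synchronicity, all at the transition state.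

Where does each reaction end? Both arrive at a product with the new ring fused to the old one, `CO[C@]12SN=C(C(F)F)[C@H]1CCC2=O` for the difluoromethyl member and `CO[C@@]12SN=C(CC#N)[C@@H]1CCC2=O` for the cyanomethyl member. Computed between the relaxed molecules, the reaction energy in electronic energy between the separate, relaxed molecules of the two sides at ωB97M-V/def2-TZVP//B3LYP-D3(BJ)/def2-SVP in the gas phase for the difluoromethyl member, -55.2 kcal/mol, is lower than that for the cyanomethyl member, -53.2 kcal/mol.

One pair of barriers remains to set beside the first pair. The barrier in electronic energy above the separated molecules at B3LYP-D3(BJ)/def2-SVP in the gas phase for the difluoromethyl member, -5.2 kcal/mol, is lower than that for the cyanomethyl member, -2.9 kcal/mol.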